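The question: in `C=[C:5](/[N:9]=[N:1]/C)[C:8](C)=O>>C=[C-:5]/[N+:9](=[N:1]/C)[C:8](C)=O`, with C8-N9 to be made and C8-C5 to be broken, what barrier does the step have, and where does it stand among the steps of its class? The steps of one class all share one pattern of changing bonds between the same elements; in this step a carbon-nitrogen bond forms and a carbon-carbon bond breaks; the members are steps that start from one molecule, taken from two public data sets and computed anew. For the class it counts which bonds change and which of them share an atom, nothing else in the molecule; no member has more than 10 non-hydrogen atoms.

The three atoms at these two bonds are C5, C8 and N9, with C8 common to both. The reactant is a single open-chain molecule of eight non-hydrogen atoms. C5 carries three groups: a terminal methylene joined by a double bond, the nitrogen N9 joined by a single bond, and the carbonyl carbon C8 joined by a single bond. C8 belongs to an acetyl group and bears the carbonyl oxygen and a methyl group. N9 and N1 are joined by a double bond and make up an azo unit, and N1 carries a methyl group. In the product, also a single molecule and neutral overall, the new bond C8-N9 places the acetyl group on nitrogen. N9 now has C5, C8 and N1 as neighbours and bears a formal positive charge. C5 now has two neighbours, the methylene carbon and N9, and bears a formal negative charge.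

Electronic energies in the gas phase, barriers from the minimum at the reactant end of the path; both levels on geometries from B3LYP-D3(BJ)/def2-SVP. This step's barrier reads 55.6 kcal/mol at B3LYP-D3(BJ)/def2-SVP and 62.2 kcal/mol at ωB97M-V/def2-TZVP, a move by +6.6 kcal/mol. For that change the class's median is -1.9 kcal/mol over 297 steps computed alike; eight of ten lie between -5.2 kcal/mol and +5.7 kcal/mol; this step lies over the upper end of that span. The class's median move, -1.9 kcal/mol, is smaller than the allowance, so it is the allowance that counts; what carries over to a next step computed alike is the barrier at B3LYP-D3(BJ)/def2-SVP plus the class's median, with an allowance of 7.6 kcal/mol, as an estimate of the barrier at ωB97M-V/def2-TZVP: the sum lay that near in eight of ten or more of the steps counted. Taken as it is, this step's barrier at B3LYP-D3(BJ)/def2-SVP misses the one at ωB97M-V/def2-TZVP by 6.6 kcal/mol; once the median is added the distance is 8.5 kcal/mol (the sum: 53.7 kcal/mol): outside the allowance; for this one step adding the median widens the miss. This step is itself among the 297 steps counted.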